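`O=[N+]([O-])/[CH:1]=[CH:2]/[CH:9]=[CH2:4].Brc1ccc(C[CH:3]=[O:8])cc1`

The question is how high the barrier of this step stands and how its value depends on the kind of energy quoted. The nitro group sits directly on C1, one end of the conjugated chain C1, C2, C9, C4, and the other end, C4, is a plain methylene. C2 and C9 carry only hydrogen. In the partner, C3 is an aldehyde carbon, double-bonded to O8 and bearing a benzyl group with bromine at the para position of its ring. The step as drawn is `O=[N+]([O-])/[CH:1]=[CH:2]/[CH:9]=[CH2:4].Brc1ccc(C[CH:3]=[O:8])cc1>>O=[N+]([O-])[C@H:1]1[CH:2]=[CH:9][CH2:4][C@H:3](Cc2ccc(Br)cc2)[O:8]1`. The step drawn here, read from left to right, is a hetero-Diels-Alder reaction of a diene with a heterodienophile. Two bonds form, C4-C3 and C1-O8, and they close a six-membered ring that contains O8. C3-O8 drops to a single bond, as do C2-C1 and C4-C9, and C9-C2 rises to a double bond.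

From the structures one would expect the aldehyde to be a reluctant partner, since its benzyl substituent should offer little extra activation. The forecaster reasoned that the nitro group on the diene would not remove that reluctance. The forecaster argued that trading a carbonyl pi bond and a carbon-carbon pi bond for one carbon-oxygen and one carbon-carbon sigma bond should release energy. It thought that the strong carbon-oxygen double bond and the plain product ring would limit that gain.

As a common footing for the numbers, unless something else is named, an energy here is an electronic energy at ωB97M-V/def2-TZVP on geometries from B3LYP-D3(BJ)/def2-SVP in the gas phase and a barrier is counted from the separated molecules. Starting from the bare electronic energy, the calculation finds a 25.8 kcal/mol barrier above the separated molecules, in electronic energy at ωB97M-V/def2-TZVP//B3LYP-D3(BJ)/def2-SVP in the gas phase. The blind forecast of 24.0 kcal/mol for the barrier in electronic energy above the separated molecules at ωB97M-V/def2-TZVP//B3LYP-D3(BJ)/def2-SVP in the gas phase turned out 1.8 kcal/mol too low, which counts as a hit.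

The same saddle point can now be quoted in other kinds of energy. Zero-point energy comes next, and the step then stands at a 28.1 kcal/mol barrier above the separated molecules, in electronic energy with zero-point energy at ωB97M-V/def2-TZVP//B3LYP-D3(BJ)/def2-SVP in the gas phase. The enthalpy of activation is the enthalpy of the transition state minus that of the separated reactants, with thermal motion and the pressure-volume term counted in. For this quantity the computed value is a 27.1 kcal/mol barrier above the separated molecules, in enthalpy at ωB97M-V/def2-TZVP//B3LYP-D3(BJ)/def2-SVP in the gas phase. Free energy enters first in the harmonic treatment, as a 42.6 kcal/mol barrier above the separated molecules, in free energy (harmonic, 1 atm) at ωB97M-V/def2-TZVP//B3LYP-D3(BJ)/def2-SVP in the gas phase. The treatment of low modes then yields a 43.4 kcal/mol barrier above the separated molecules, in free energy (low modes after Grimme, 1 atm) at ωB97M-V/def2-TZVP//B3LYP-D3(BJ)/def2-SVP in the gas phase. The standard state is the final choice, and the harmonic treatment there brings a 40.7 kcal/mol barrier above the separated molecules, in free energy (harmonic, 1 M) at ωB97M-V/def2-TZVP//B3LYP-D3(BJ)/def2-SVP in the gas phase. With the low-mode treatment, the same choice brings a 41.5 kcal/mol barrier above the separated molecules, in free energy (low modes after Grimme, 1 M) at ωB97M-V/def2-TZVP//B3LYP-D3(BJ)/def2-SVP in the gas phase.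

Where the step leads is the remaining question. The step leads to a reaction energy of -33.0 kcal/mol between the separate, relaxed molecules of the two sides, in electronic energy at ωB97M-V/def2-TZVP//B3LYP-D3(BJ)/def2-SVP in the gas phase. On that figure, the blind forecast of -13.0 kcal/mol for the reaction energy in electronic energy between the separate, relaxed molecules of the two sides at ωB97M-V/def2-TZVP//B3LYP-D3(BJ)/def2-SVP in the gas phase turned out 20.0 kcal/mol too high. The path has a reaction energy of -24.3 kcal/mol between the minima at the two ends of the path, in electronic energy at ωB97M-V/def2-TZVP//B3LYP-D3(BJ)/def2-SVP in the gas phase. The geometry method has a reaction energy of -20.7 kcal/mol between the minima at the two ends of the path, in electronic energy at B3LYP-D3(BJ)/def2-SVP in the gas phase.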